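Bonds to track in `N#CC[C:8]1([N+:4](=[O:2])[O-:6])CC[CH2:5]1>>N#CC[C:8]1=[CH:5]CC1.[N:4](=[O:2])[OH:6]`: H5-O6 forms, H5-C5 breaks, C8-N4 breaks, and C5-C8 rises to a double bond. C8 is the ring carbon carrying the nitro group and the side chain that ends in the cyano group. C5 is its ring neighbour, and H5 is bonded to C5. N4 carries the positive formal charge and O6 the negative one. H5 has to move from C5 to O6, and the nitro group has to part from C8, so it leaves with H5 on board as `O=NO`. The four-membered carbon ring is there on both sides, and the side chain is untouched as drawn.

As drawn, from left to right, this step is a five-centre loss of nitrous acid from a nitroalkane.

Open questions for me: how high is the barrier at this saddle point, and how many numbers can carry that name? What happens to it on the way from bare electronic energy to free energy? How far does it move with the level on fixed geometries, and with a continuum medium? Where does the step end up?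

Convention for these notes: unless something else is named, barriers are counted from the minimum at the reactant end of the path and given in electronic energy, in the gas phase, at ωB97M-V/def2-TZVP//B3LYP-D3(BJ)/def2-SVP. Starting from the bare electronic energy, the calculation finds a barrier that comes to 51.0 kcal/mol in electronic energy above the minimum at the reactant end of the path at ωB97M-V/def2-TZVP//B3LYP-D3(BJ)/def2-SVP in the gas phase. Zero-point energy is the next term, and with it the same saddle point has a barrier that comes to 45.8 kcal/mol in electronic energy with zero-point energy above the minimum at the reactant end of the path at ωB97M-V/def2-TZVP//B3LYP-D3(BJ)/def2-SVP in the gas phase. Going on to enthalpy, the step shows a barrier that comes to 46.1 kcal/mol in enthalpy above the minimum at the reactant end of the path at ωB97M-V/def2-TZVP//B3LYP-D3(BJ)/def2-SVP in the gas phase. The free energy of the step comes as a barrier that comes to 45.7 kcal/mol in free energy (harmonic, 1 atm) above the minimum at the reactant end of the path at ωB97M-V/def2-TZVP//B3LYP-D3(BJ)/def2-SVP in the gas phase.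

The next refinement touches the soft vibrations: the entropy of each vibration is taken between that of a harmonic oscillator and that of a free rotor, the softer the vibration the closer to the rotor, and every other vibrational term stays harmonic. With that treatment the step has a barrier that comes to 45.4 kcal/mol in free energy (low modes after Grimme, 1 atm) above the minimum at the reactant end of the path at ωB97M-V/def2-TZVP//B3LYP-D3(BJ)/def2-SVP in the gas phase. The standard state is the last term to switch, and the step then has a barrier that comes to 45.7 kcal/mol in free energy (harmonic, 1 M) above the minimum at the reactant end of the path at ωB97M-V/def2-TZVP//B3LYP-D3(BJ)/def2-SVP in the gas phase and a barrier that comes to 45.4 kcal/mol in free energy (low modes after Grimme, 1 M) above the minimum at the reactant end of the path at ωB97M-V/def2-TZVP//B3LYP-D3(BJ)/def2-SVP in the gas phase.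

Now the level of theory: on the geometries optimised at B3LYP-D3(BJ)/def2-SVP, the saddle point's and those of the minima on both sides, the barrier in electronic energy above the minimum at the reactant end of the path in the gas phase comes to 48.6 kcal/mol at B3LYP-D3(BJ)/def2-SVP, 50.5 kcal/mol at B3LYP-D3(BJ)/6-31G(d), 52.3 kcal/mol at M06-2X/def2-TZVP and 51.0 kcal/mol at ωB97M-V/def2-TZVP. Taking the basis change on its own, going from B3LYP-D3(BJ)/def2-SVP to B3LYP-D3(BJ)/6-31G(d)//B3LYP-D3(BJ)/def2-SVP, in electronic energy in the gas phase, raises the barrier, counted from the minimum at the reactant end of the path, by 1.9 kcal/mol. For the other functional in that comparison, going from B3LYP-D3(BJ)/def2-SVP to M06-2X/def2-TZVP//B3LYP-D3(BJ)/def2-SVP, in electronic energy in the gas phase, raises the barrier, counted from the minimum at the reactant end of the path, by 3.7 kcal/mol.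

The medium comes last, with four continuum models in turn. Going from the gas phase to a conductor-like polarizable continuum model of toluene at B3LYP-D3(BJ)/def2-SVP, in electronic energy, moves the barrier, counted from the minimum at the reactant end of the path, by 0.1 kcal/mol: the two values count as about the same. Next, going from the gas phase to the SMD (solvation model based on density) continuum model of toluene at B3LYP-D3(BJ)/def2-SVP, in electronic energy, moves the barrier, counted from the minimum at the reactant end of the path, by 0.4 kcal/mol: the two values count as about the same. Then going from the gas phase to a conductor-like polarizable continuum model of acetonitrile at B3LYP-D3(BJ)/def2-SVP, in electronic energy, moves the barrier, counted from the minimum at the reactant end of the path, by 0.3 kcal/mol: the two values count as about the same. Finally, going from the gas phase to the SMD (solvation model based on density) continuum model of acetonitrile at B3LYP-D3(BJ)/def2-SVP, in electronic energy, moves the barrier, counted from the minimum at the reactant end of the path, by 0.3 kcal/mol: the two values count as about the same.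

Where does the step lead? It ends with a reaction energy of 23.9 kcal/mol in electronic energy between the minima at the two ends of the path at B3LYP-D3(BJ)/def2-SVP in the gas phase. It also shows a reaction energy of 19.9 kcal/mol in electronic energy between the minima at the two ends of the path at ωB97M-V/def2-TZVP//B3LYP-D3(BJ)/def2-SVP in the gas phase.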